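How high is the barrier for this step, and how much does that number depend on the level of theory?

Two bonds have to be made in `[N-:3]=[N+:5]=[O:7].COB(OC)/[CH:1]=[CH:8]/C>>COB(OC)[C@H:1]1[N:3]=[N:5][O:7][C@@H:8]1C`: O7-C8 and N3-C1. Of the bonds already there, C8-C1 drops to a single bond and O7-N5 drops to a single bond. Read the labels with care. O7 is the oxygen end of the three-atom chain, N3 is its nitrogen end, and N5 stands in the middle. C1 carries the boron with its two methoxy groups, and C8 carries the methyl group. In the product, C1, N3, N5, O7 and C8 make up a ring of five atoms.

As drawn, from left to right, this step is a 1,3-dipolar cycloaddition of nitrous oxide to an alkene.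

The saddle point and the minima on both sides were optimised at B3LYP-D3(BJ)/def2-SVP, in gas phase. At the saddle point, the reacting atoms form a ring of five atoms. Every other level you will meet here is a single point on those geometries. That leaves two open questions for you to keep in mind. How high is the barrier at each level? And how large is the shift between each level and the geometry's own?

Unless something else is named, barriers are counted from the separated molecules and given in electronic energy, in the gas phase, at B3LYP-D3(BJ)/def2-SVP. On that footing, the step has a barrier that comes to 20.3 kcal/mol in electronic energy above the separated molecules at B3LYP-D3(BJ)/def2-SVP in the gas phase. Now we take the single points, name by name. The first of them gives a barrier that comes to 23.9 kcal/mol in electronic energy above the separated molecules at B3LYP/6-31G(d)//B3LYP-D3(BJ)/def2-SVP in the gas phase. The second brings a barrier that comes to 25.7 kcal/mol in electronic energy above the separated molecules at ωB97M-V/def2-TZVP//B3LYP-D3(BJ)/def2-SVP in the gas phase. With the third, the step has a barrier that comes to 28.8 kcal/mol in electronic energy above the separated molecules at ωB97X-D/def2-TZVP//B3LYP-D3(BJ)/def2-SVP in the gas phase.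

Now look at the two ends of the step, the reactants and the ring. The geometry's own level has a reaction energy of -7.4 kcal/mol in electronic energy between the separate, relaxed molecules of the two sides at B3LYP-D3(BJ)/def2-SVP in the gas phase. The first single point comes to a reaction energy of -6.8 kcal/mol in electronic energy between the separate, relaxed molecules of the two sides at B3LYP/6-31G(d)//B3LYP-D3(BJ)/def2-SVP in the gas phase. From the second we get a reaction energy of -11.2 kcal/mol in electronic energy between the separate, relaxed molecules of the two sides at ωB97M-V/def2-TZVP//B3LYP-D3(BJ)/def2-SVP in the gas phase. The third yields a reaction energy of -7.0 kcal/mol in electronic energy between the separate, relaxed molecules of the two sides at ωB97X-D/def2-TZVP//B3LYP-D3(BJ)/def2-SVP in the gas phase.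

That brings us to your second question, and we keep the same order of levels for the barriers. For the first single point, set against B3LYP-D3(BJ)/def2-SVP, B3LYP/6-31G(d)//B3LYP-D3(BJ)/def2-SVP raises the barrier, counted from the separated molecules, by 3.6 kcal/mol; both barriers are in electronic energy in the gas phase. Turning to the second, set against B3LYP-D3(BJ)/def2-SVP, ωB97M-V/def2-TZVP//B3LYP-D3(BJ)/def2-SVP raises the barrier, counted from the separated molecules, by 5.4 kcal/mol; both barriers are in electronic energy in the gas phase. And for the third, set against B3LYP-D3(BJ)/def2-SVP, ωB97X-D/def2-TZVP//B3LYP-D3(BJ)/def2-SVP raises the barrier, counted from the separated molecules, by 8.5 kcal/mol; both barriers are in electronic energy in the gas phase.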